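I start with what is drawn. One partner is `CC(C)(C)C#N`, labelled `CC(C)(C)[C:6]#[N:9]`. C6 carries a tert-butyl group on one side and is joined to N9 on the other. N9 has no other neighbour. The second partner is `NO`, labelled `[OH:8][NH2:1]`. N1 and O8 are joined to each other. N1 holds H1 and one further hydrogen, and O8 holds H8.

Now the products: `[H]/[N:9]=[CH:6]/C(C)(C)C` and `[NH:1]=[O:8]`. I compare both sides and list the changes. C6-H1 forms. N9-H8 forms. N1-H1 breaks. O8-H8 breaks. N1-O8 rises to a double bond. C6-N9 drops to a double bond. Two hydrogens leave one molecule and land on the other. I count the atoms involved: C6, N9, H8, O8, N1, H1. The reacting atoms form a ring of six at the transition state.

What would one expect from the structures alone? The forecaster reasoned that taking two hydrogens from the small partner should cost more than the new imine gives back. It thought that C6 and N9 would both be poor places for a hydrogen to land, and it therefore expected a large barrier. From that same cost the forecaster concluded that the transition state should resemble the products. On the sequence, the forecaster argued that H8 on oxygen should be the more acidic hydrogen, and that N9 should be the more natural place for a proton. It therefore expected O8-H8 to change before N1-H1, with H1 moving like a hydride toward C6. The forecaster pictured no intermediate and no plateau, and it expected one continuous passage.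

I fix my conventions and then walk the path. For the energies, what follows is electronic energy at B3LYP-D3(BJ)/def2-SVP in the gas phase wherever nothing else is named, with each barrier counted from the complex of the two partners. For the bonds, bond orders are Wiberg bond orders in the IAO basis and charges are IAO charges.

I go to the top of the path and look at all four bonds to hydrogen. There, 51% into the stretch of the path in which the bonds change, the electronic energy at B3LYP-D3(BJ)/def2-SVP in the gas phase stands at 35.1 kcal/mol above the complex of the two partners; C6-H1 is 1.37 Å long (bond order 0.41), N9-H8 is 1.13 Å long (0.63), N1-H1 is 1.26 Å long (0.51), O8-H8 is 1.40 Å long (0.26). That point is the saddle: the transition state lies at 51% of the stretch of the path in which the bonds change. On its position, the blind forecast that the transition state would be late does not hold: judged by how far the bond changes have come, the transition state is central.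

How high is it? The climb comes out as a barrier in electronic energy above the complex of the two partners at B3LYP-D3(BJ)/def2-SVP in the gas phase that comes to 35.1 kcal/mol. With single-point energies on the same geometries, the calculation has a barrier in electronic energy above the complex of the two partners at ωB97M-V/def2-TZVP//B3LYP-D3(BJ)/def2-SVP in the gas phase that comes to 47.9 kcal/mol. The blind forecast of 38.0 kcal/mol for the barrier in electronic energy above the complex of the two partners at B3LYP-D3(BJ)/def2-SVP in the gas phase was 2.9 kcal/mol too high.

Next I ask how the two hydrogens compare at the saddle. On the H8 side, O8-H8 and N9-H8 are about equally far along at the transition state. On the H1 side, N1-H1 and C6-H1 are about equally far along at the transition state. Across the two donor bonds, at the transition state, N1-H1 is less advanced than O8-H8. Where along the stretch does each donor bond reach its midpoint? O8-H8 reaches half of its change at 44% of the stretch of the path in which the bonds change, and N1-H1 reaches half of its change at 52% of that stretch. As for the sequence along the path, the blind forecast that O8-H8 would change before N1-H1 along the path has the numbers leaning in its favour: they put O8-H8 ahead, though not by enough on every measure for a firm call.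

Does the passage pause anywhere? The forecast that the path would run in one stage holds: along the path the bonds change in one stage.

I finish at the product end and check where the two hydrogens now stand and what the energy is. 97% into the stretch of the path in which the bonds change, the electronic energy at B3LYP-D3(BJ)/def2-SVP in the gas phase stands at 25.6 kcal/mol above the complex of the two partners; C6-H1 is 1.13 Å long (bond order 0.82), N9-H8 is 1.04 Å long (0.85), N1-H1 is 1.79 Å long (0.10), O8-H8 is 1.90 Å long (0.05).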